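The groups at the reacting atoms can be read from the reaction as drawn: `CO[B:8](OC)[CH2:7]/[CH:3]=[CH:4]/C=O>>CO[B:8](OC)[C@H:4](C=O)[CH:3]=[CH2:7]`. As drawn, from left to right, this step is a 1,3-borotropic shift of an allylboron compound.

In the reactant, the boron atom B8 carries two methoxy groups and one carbon, the methylene carbon C7, which gives it three neighbours in all. C7 bears two hydrogens and is joined to C3. C3 and C4 are the two carbons of the carbon-carbon double bond, which is drawn trans, and each bears one hydrogen. C4 also carries the formyl group, so the carbonyl group stands directly next to the double bond. The reactant is therefore an unsaturated aldehyde with the boron-bearing methylene group at the other end of its alkene.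

Four bonds change in this step, all of them among B8, C7, C3 and C4. The bond B8-C4 forms and the bond B8-C7 breaks. C7-C3 rises to a double bond, and C3-C4 drops to a single bond. The two methoxy groups stay on B8 and the formyl group stays on C4, and none of the bonds within these groups changes.

What is new in the product `[CH2:7]=[CH:3][C@@H:4](C=O)[B:8](OC)OC` is the boron-carbon bond at C4 and the terminal vinyl group made up of C3 and C7. C4 now bears boron, the formyl group, C3 and one hydrogen, and it is drawn as a stereocentre with one defined configuration. At the saddle point between the two structures, the formyl group is turned s-cis to the reacting double bond C3-C4.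

The geometries come from B3LYP-D3(BJ)/def2-SVP; the barriers, electronic energies in the gas phase, count from the reactant at its lowest located minimum. This step's barrier is 36.9 kcal/mol at M06-2X/def2-TZVP and 39.0 kcal/mol at ωB97M-V/def2-TZVP: it moves by +2.1 kcal/mol. For that change the class's median is +1.5 kcal/mol over 131 steps computed alike; eight of ten lie between +1.2 kcal/mol and +1.8 kcal/mol; this step lies over the upper end of that span. Add the class's median to a barrier at M06-2X/def2-TZVP: in eight of ten or more of these steps the sum lay within 0.3 kcal/mol of the barrier at ωB97M-V/def2-TZVP; on a next step of the class allow for as much. For this step the sum is 38.4 kcal/mol and the barrier at ωB97M-V/def2-TZVP 39.0 kcal/mol: 0.6 kcal/mol apart, outside the allowance; taken as it is, the barrier at M06-2X/def2-TZVP misses that at ωB97M-V/def2-TZVP by 2.1 kcal/mol; this step is one of the 131 steps counted.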